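A: Here is the step as drawn: `C[Si](C)(C)[C@H:1]1[C:6](=O)[CH:9]=[C:5]1Cl>>C[Si](C)(C)/[CH:1]=[C:5](\Cl)[CH:9]=[C:6]=O`. C1 carries the trimethylsilyl group and one hydrogen, C5 carries the chlorine, C6 is the carbonyl carbon, and C9 carries one hydrogen.

B: So the silyl group sits on a reacting carbon, and the chlorine on its neighbour?

A: Yes. C1 is joined to both C5 and C6, and the reactant's ring has four carbons. The step drawn here, read from left to right, is an electrocyclic ring opening of a cyclobutenone to a vinylketene.

B: What has to change in the bonds?

A: One bond breaks, C6-C1, and the ring is gone. C6-C9 rises to a double bond, C5-C1 rises to a double bond, and C9-C5 drops to a single bond. The carbonyl oxygen stays on C6, which becomes the ketene carbon.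

B: Then I have four questions. How far has C6-C1 stretched at the saddle point? Do the other three bonds stand at the same stage of their change? Does charge gather on either end of the breaking bond? And how high is the climb?

A: Start with the length. The optimised path has C6-C1 measuring 1.57 Å at the reactant end of the path and C6-C1 measuring 2.13 Å at the transition state.

B: And in terms of bonding?

A: By bond order is meant the Wiberg bond order in the IAO basis, by charge the IAO charge, at B3LYP-D3(BJ)/def2-SVP. C6-C1 stands at 57% of its change in bond order at the transition state, with a C6-C1 bond order of 0.42.

B: The other three?

A: The same saddle point shows a C6-C9 bond order of 1.32, a C5-C1 bond order of 1.31 and a C9-C5 bond order of 1.40. This is a central transition state. The path has a single stage.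

B: Now the charges, end by end.

A: The path shows a charge of -0.44 e on C1 at the reactant end of the path and a charge of -0.52 e on C1 at the transition state. At the other end of the breaking bond, it shows a charge of 0.39 e on C6 at the reactant end of the path and a charge of 0.41 e on C6 at the transition state.

B: How high, then?

A: The setting, unless another is named: free energy (harmonic, 1 M), ωB97X-D/def2-SVP//B3LYP-D3(BJ)/def2-SVP, the gas phase, with a barrier measured from the reactant at its lowest located minimum. For this climb the calculation finds a barrier that comes to 26.5 kcal/mol in free energy (harmonic, 1 M) above the reactant at its lowest located minimum at ωB97X-D/def2-SVP//B3LYP-D3(BJ)/def2-SVP in the gas phase.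

B: Does a continuum medium shift that barrier?

A: Two continuum treatments of one medium are at hand. Going from the gas phase to the SMD (solvation model based on density) continuum model of acetonitrile at B3LYP-D3(BJ)/def2-SVP, in electronic energy, raises the barrier, counted from the reactant at its lowest located minimum, by 1.8 kcal/mol. Going from the gas phase to a conductor-like polarizable continuum model of acetonitrile at B3LYP-D3(BJ)/def2-SVP, in electronic energy, raises the barrier, counted from the reactant at its lowest located minimum, by 1.5 kcal/mol.

B: And where does the step end, once the vinylketene has formed?

A: The step closes with a -0.4 kcal/mol reaction energy in free energy (harmonic, 1 M) between the reactant and the product, each at its lowest located minimum at ωB97X-D/def2-SVP//B3LYP-D3(BJ)/def2-SVP in the gas phase.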